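Which groups sit at the reacting atoms of `C/[N:4]=[C:8](\C)[O:7][c:9]1ccccc1C=O>>C[N:4]([C:8](C)=[O:7])[c:9]1ccccc1C=O`? A methyl group stands on N4, another methyl group stands on C8, and C9 belongs to a benzene ring whose neighbouring ring carbon carries a formyl group. As drawn, from left to right, this step is a Chapman rearrangement.

What is the molecule on the left? It is an aryl imidate: C8 carries a double bond to N4 and a single bond to O7, and O7 joins C8 to the ring at C9. N4 has two partners here, C8 and its methyl group.

What is the molecule on the right? It is an aryl amide: N4 now has three partners, namely C8, C9 and its methyl group. C8 is the carbonyl carbon of the amide, and O7 is its carbonyl oxygen, bound to C8 alone.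

Which bonds are new, and which are gone? C9-N4 forms and C9-O7 breaks. C8-N4 drops to a single bond, and O7-C8 rises to a double bond.

Where does the ring carbon end up? N4 and O7 are both bound to C8 on the left, and C9 passes from O7 to N4, the other end of that same unit.

One set of geometries, optimised at B3LYP-D3(BJ)/def2-SVP, serves both levels; all energies are electronic energies in the gas phase; by reaction energy is meant the difference between the reactant and the product, each at its lowest located minimum.

The reaction energy of this step is -19.2 kcal/mol at B3LYP-D3(BJ)/def2-SVP, -18.1 kcal/mol at ωB97M-V/def2-TZVP: a shift of +1.1 kcal/mol.

Over 151 counted steps of this class, shifts run from 0.0 kcal/mol to +2.1 kcal/mol in eight cases of ten, with a median of +1.2 kcal/mol; this step is among those counted and lies inside that span.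

For a further step in this class, add 1.2 kcal/mol to the value at B3LYP-D3(BJ)/def2-SVP, and the result estimates its reaction energy at ωB97M-V/def2-TZVP, with a margin of 1.2 kcal/mol, as far as that span reaches from the median; such a margin covers the move from one level to the other and says nothing of the error left at the second.

Worked on this step, -19.2 kcal/mol plus 1.2 kcal/mol makes -18.0 kcal/mol; the value computed at ωB97M-V/def2-TZVP is -18.1 kcal/mol, a gap of 0.1 kcal/mol, inside the margin.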